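At the reactant end of the path, before any bond has started to change, two separate molecules are present, and the reaction as drawn is `c1coc([C:6]2=[CH:12][CH2:9][CH2:8][CH:1]=[CH:11]2)c1.N#C/[CH:5]=[CH:2]/C#N>>c1coc(-[c:6]2[cH:11][cH:1][cH:8][cH:9][cH:12]2)c1.N#C[CH2:5][CH2:2]C#N`. The step drawn here, read from left to right, is a transfer of two hydrogens from a dihydroarene to an alkene, drawn as one step.

The dihydroarene `[CH:1]1=[CH:11][C:6](c2ccco2)=[CH:12][CH2:9][CH2:8]1` is a six-membered carbon ring with a furan ring as its one substituent. Going round the ring from the substituted carbon, C6 is double-bonded to C12, C12 is joined to C9, C9 to C8 and C8 to C1, C1 is double-bonded to C11, and C11 is the other ring neighbour of C6. The two ring double bonds, C6-C12 and C1-C11, are therefore linked through the single bond between C6 and C11, and the ring carries a conjugated diene. C9 and C8 are the two saturated ring carbons, and they are neighbours. Each is a methylene carbon: C9 bears H9 and a second hydrogen, and C8 bears H8 and a second hydrogen. The furan ring is attached to C6 through the furan carbon next to its oxygen. C6 is one atom removed from C9, through C12, and two atoms removed from C8, through C11 and C1.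

The alkene `N#C/[CH:5]=[CH:2]/C#N` has two carbons, C5 and C2, joined by a double bond. Each of them carries one hydrogen and one cyano group, and the two cyano groups are drawn trans across that double bond.

Two bonds break and two form. H9-C9 and C8-H8 break, while H9-C5 and H8-C2 form, so H9 passes from C9 to C5 and H8 passes from C8 to C2. C5-C2 drops to a single bond, which gives `N#CCCC#N`, with a cyano group on each of two adjoining methylene carbons. In the six-membered ring, C9-C8, C9-C12, C8-C1 and C6-C11 gain double-bond character, while C1-C11 and C6-C12, double as drawn on the left, become bonds of the benzene ring of `[cH:8]1[cH:1][cH:11][c:6](-c2ccco2)[cH:12][cH:9]1`. C9 and C8 each keep one hydrogen there. The furan ring stays attached to C6, and it and both cyano groups are drawn unchanged from left to right.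

A bond's progress is the share made of its change in Wiberg bond order from end to end of the path; the energies, electronic, in the gas phase, at B3LYP-D3(BJ)/def2-SVP, count from the complex of the two partners. The step has a barrier of 26.2 kcal/mol and a reaction energy of -40.3 kcal/mol. At the saddle point H9-C5 measures 1.37 Å (bond order 0.44), H8-C2 measures 1.68 Å (bond order 0.22), H9-C9 measures 1.37 Å (bond order 0.45) and C8-H8 measures 1.20 Å (bond order 0.69). 38%: so far, on the mean, the four forming and breaking bonds have come at the saddle point; over 33 steps of the class, computed alike, the median is 40%, and the middle eight tenths run from 39% to 41%: this step lies at the lower edge of that span, within a point of its end. Up to a reaction energy of -39.0 kcal/mol, their median, these steps make up the more downhill half, with saddle points at a median of 40%; the other half at 41%: within a point of each other: in this class the two halves do not part; this step is of the more downhill half. Taken class by class, 154 classes computed alike: the classes' saddle points lie at a median of 26% in the third with the most downhill median reaction energies (-108.0 kcal/mol to -35.0 kcal/mol), 39% in the middle third, 51% in the third at the uphill end (-10.0 kcal/mol to +38.3 kcal/mol); this step's class, at -39.0 kcal/mol, belongs to the first third; for related steps textbooks know this direction, the more downhill the earlier the saddle point, as the Hammond postulate. Within one point of the median of this step's class: there lie eight of ten or more of its steps, and so much a next step of the class has to allow for. This step's barrier is better taken from ωB97M-V/def2-TZVP, which on the same geometries gives 36.1 kcal/mol.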